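How do the boron and the chlorine of this reagent get onto the two carbons of the triple bond, and what does the path look like on the way?

That is a good thing to ask, and the place to begin is the drawing itself: `Fc1ccc(C[C:3]#[CH:4])cc1.C[B:2](C)[Cl:9]>>C[B:2](C)/[C:3](Cc1ccc(F)cc1)=[CH:4]\[Cl:9]`. Take the alkyne on the left. C4 is its terminal carbon and carries one hydrogen. C3 is its inner carbon, and it carries a methylene group, which links it to a benzene ring bearing a fluorine atom. Take the boron partner next. B2 carries two methyl groups and Cl9. On the right of the arrow, B2 sits on C3 and Cl9 sits on C4, while the methyl groups stay on B2 and the hydrogen stays on C4. C3 keeps its methylene group as well, and the ring is untouched as drawn. So two bonds form, C3-B2 and C4-Cl9, and one bond breaks, B2-Cl9. C3-C4 is drawn triple on the left and double on the right. As drawn, from left to right, this step is a haloboration of an alkyne, boron and the halogen adding to one side over four centres.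

Before we walk along the path, here are two conventions. Unless the sentence names something else, read every energy as electronic energy at B3LYP-D3(BJ)/def2-SVP in the gas phase and every barrier as measured from the complex of the two partners. The charges are IAO charges and the bond orders are of Wiberg's kind, in the IAO basis.

With these in hand, start from the reactant end and keep your eye on three bonds: C3-B2, C4-Cl9 and B2-Cl9. Where on the way does the transition state lie? 42% of the stretch of the path in which the bonds change lies before the transition state. What do C3-B2, C4-Cl9 and B2-Cl9 look like at that top of the climb? Once 42% of the stretch of the path in which the bonds change lies behind, the electronic energy at B3LYP-D3(BJ)/def2-SVP in the gas phase has come to 20.9 kcal/mol above the complex of the two partners; C3-B2 measures 1.73 Å (bond order 0.60), C4-Cl9 measures 2.40 Å (0.27), B2-Cl9 measures 2.02 Å (0.72). In the calculation the step has a barrier that comes to 20.9 kcal/mol in electronic energy above the complex of the two partners at B3LYP-D3(BJ)/def2-SVP in the gas phase, and beside it stands a barrier that comes to 22.7 kcal/mol in electronic energy above the complex of the two partners at ωB97M-V/def2-TZVP//B3LYP-D3(BJ)/def2-SVP in the gas phase. How far have the bond changes come there, taken as a whole? Judged by how far the bond changes have come at the transition state, 43% on average (under 40% early, over 60% late), the transition state is central; the per cent of the stretch says where it lies on the way, which is another measure.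

Now for the timing of the bonds. Do C3-B2, C4-Cl9 and B2-Cl9 change together or one after the other? Along the path C4-Cl9 and B2-Cl9 change together. At the transition state, C4-Cl9 is less advanced than C3-B2, and at the transition state, C3-B2 is further along than B2-Cl9. C3-B2 has made half of its change by 36% of the stretch of the path in which the bonds change, C4-Cl9 has made half of its change by 51% of that stretch, and B2-Cl9 has made half of its change by 51% of that stretch. The path has a single stage.

Now carry on past the transition state, to the close of the stretch, and read the same three bonds again. Once 100% of the stretch of the path in which the bonds change lies behind, the electronic energy at B3LYP-D3(BJ)/def2-SVP in the gas phase has come to 3.4 kcal/mol below the complex of the two partners; C3-B2 measures 1.58 Å (bond order 0.93), C4-Cl9 measures 1.79 Å (0.98), B2-Cl9 measures 2.68 Å (0.14). From the point at 100% of that stretch the energy has 5.0 kcal/mol yet to fall to the minimum at the product end of the path. The calculation gives a reaction energy that comes to -8.4 kcal/mol in electronic energy between the minima at the two ends of the path at B3LYP-D3(BJ)/def2-SVP in the gas phase.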